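`C[C:9]1=[C:6](C2OCCO2)[C:7](=[O:3])[C:2](=[O:1])[O:4]1`

A methyl group sits on C9 and a dioxolane ring sits on C6, the two carbons of the ring double bond in the reaction `C[C:9]1=[C:6](C2OCCO2)[C:7](=[O:3])[C:2](=[O:1])[O:4]1>>C[C:9]([C:6](C1OCCO1)=[C:7]=[O:3])=[O:4].[C-:2]#[O+:1]`. As drawn, from left to right, this step is a loss of carbon monoxide from a furan-2,3-dione to an alpha-oxoketene. The reactant `C[C:9]1=[C:6](C2OCCO2)[C:7](=[O:3])[C:2](=[O:1])[O:4]1` is built on a five-membered ring of four carbons and one oxygen. Around this ring, O4 joins C9 to C2, C9 is double-bonded to C6, C6 is joined to C7, and C7 is joined to C2. Two adjacent carbonyl groups belong to the ring: C7 bears O3 as a ketone, and C2 bears O1 as the carbonyl carbon of a cyclic ester whose ring oxygen is O4. The dioxolane ring is attached through its carbon between two oxygen atoms, and that carbon carries one hydrogen. C2 has no substituent beyond O1, O4 and C7. Two bonds break, O4-C2 and C2-C7, and both are bonds of C2, so the five-membered ring opens and C2 departs with O1 as `[C-:2]#[O+:1]`. In this small molecule, C2-O1 rises to a triple bond. The open-chain product is `C[C:9](=[O:4])[C:6](=[C:7]=[O:3])C1OCCO1`. O4-C9 rises to a double bond, so C9 is a ketone carbon bearing O4 and the methyl group. C7-C6 rises to a double bond, so C7 bears O3 and C6 as the central carbon of a ketene. C6-C9 drops to a single bond, and C6 bears the dioxolane ring, C9 and C7. Geometries from B3LYP-D3(BJ)/def2-SVP; on them electronic energies in the gas phase, barriers from the reactant at its lowest located minimum. At B3LYP/def2-SVP this step's barrier is 31.4 kcal/mol, at B3LYP-D3(BJ)/def2-SVP 29.9 kcal/mol: a move by -1.5 kcal/mol. Its class, 219 steps computed alike, has a median of -0.5 kcal/mol for that change, with eight of ten from -1.0 kcal/mol to -0.2 kcal/mol: this step lies under the lower end of that span. The class's median move, -0.5 kcal/mol, is small: what counts on a next step of this class computed alike is the allowance: the barrier at B3LYP/def2-SVP with the median added came within 0.5 kcal/mol of the barrier at B3LYP-D3(BJ)/def2-SVP in eight of ten or more of these steps. For this step the sum is 30.9 kcal/mol and the barrier at B3LYP-D3(BJ)/def2-SVP 29.9 kcal/mol: 1.0 kcal/mol apart, outside the allowance.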